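`FC(F)[C:1]1=[CH:7][CH2:5][CH2:6]1>>FC(F)[C:1]([CH:7]=[CH2:5])=[CH2:6]`

`N#Cc1cccc([C:1]2=[CH:7][CH2:5][CH2:6]2)c1>>N#Cc1cccc([C:1]([CH:7]=[CH2:5])=[CH2:6])c1`

Taken from left to right as drawn, each of the two reactions is an electrocyclic ring opening of a cyclobutene.

The one change between the two structures is the group on C1: the difluoromethyl member carries a difluoromethyl group there, the 3-cyanophenyl member a 3-cyanophenyl group. On the left-hand side of each reaction stands a four-membered ring of C1, C7, C5 and C6, with a double bond between C1 and C7 and with C5 and C6 as its two methylene carbons. On the right-hand side stands an open-chain diene, its four carbons in the sequence C6, C1, C7, C5. The same bonds change in both members. C5-C6 breaks, and with it the ring is gone. C5-C7 rises to a double bond, and C1-C6 rises to a double bond. C7-C1 drops to a single bond. The changed group is bound directly to C1 on both sides, an atom whose bonds change. In the difluoromethyl member, the atom bound to C1 is the carbon that bears the two fluorine atoms. In the 3-cyanophenyl member, that atom is a carbon of the benzene ring, and the cyano group, at the ring position meta to that carbon, is bound to no atom whose bonds change.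

The reaction energies compared are electronic ones, for the gas phase; both reaction energies are defined alike: the difference between the reactant and the product, each at its lowest located minimum, with the left-hand side subtracted; which member has the lower, that is the more negative, reaction energy is said only for differences above 1.0 kcal/mol; reactants and products keep the structures optimised at B3LYP-D3(BJ)/def2-SVP, at whichever level their energy is computed.

At B3LYP-D3(BJ)/def2-SVP, -9.9 kcal/mol is computed as the reaction energy of the difluoromethyl member, -5.9 kcal/mol as that of the 3-cyanophenyl member; the difluoromethyl member's reaction energy is the lower of the two, by 4.0 kcal/mol.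

The difluoromethyl member has a reaction energy of -6.9 kcal/mol at ωB97M-V/def2-TZVP, the 3-cyanophenyl member one of -4.8 kcal/mol: the difluoromethyl member is lower in reaction energy by 2.1 kcal/mol.

Subtracting the difluoromethyl member's reaction energy from the 3-cyanophenyl member's gives the energy of a formal exchange: the 3-cyanophenyl member's reaction forwards, the difluoromethyl member's backwards.

The step from B3LYP-D3(BJ)/def2-SVP to ωB97M-V/def2-TZVP changes the reaction energy of the difluoromethyl member by +3.0 kcal/mol and that of the 3-cyanophenyl member by +1.1 kcal/mol; with its sign, the difference is +4.0 kcal/mol before and +2.1 kcal/mol after the change, 1.9 kcal/mol apart.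

In this class, where 177 pairs of 120 reactions are counted, signs aside, the median is 3.1 kcal/mol for a reaction energy's shift and 0.7 kcal/mol for a difference's change, and 1.6 kcal/mol bounds the change in eight pairs out of ten; a lower member is named at B3LYP-D3(BJ)/def2-SVP in 114 pairs; at ωB97M-V/def2-TZVP that member stays lower in 95, gives way in none, and the call is too close in 19; this pair is one of the pairs counted for the class.

On a further pair from this class, the difference at B3LYP-D3(BJ)/def2-SVP serves as the estimate at ωB97M-V/def2-TZVP, to within 1.6 kcal/mol eight times out of ten; the ranking is kept in 95 of 114 ranked pairs; for a single reaction energy the median shift is 3.1 kcal/mol: at least twice a difference's 0.7 kcal/mol; what is measured is the change of level, not the error of either level.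

The rule, applied to this pair, misses by 1.9 kcal/mol, outside the 1.6 kcal/mol allowed; the difluoromethyl member stays the lower member, at B3LYP-D3(BJ)/def2-SVP and at ωB97M-V/def2-TZVP.

How often such an estimate holds was counted on some computed cases of the class; for further cases it may hold less often.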